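`C[N:7](N[CH:9]=[O:2])[CH:3](C)[CH3:5]`

Let us put the bonds on the board. O2-H5 forms, while C3-N7 breaks and C5-H5 breaks. That is the skeleton of the event, and we read it straight off `C[N:7](N[CH:9]=[O:2])[CH:3](C)[CH3:5]>>C[CH:3]=[CH2:5].C[N-:7]/[NH+]=[CH:9]\[OH:2]`.

The reactant `C[CH:3]([CH3:5])[N:7](C)N[CH:9]=[O:2]` carries an isopropyl group on N7, and N7 is joined through a second nitrogen to the formyl carbon C9, which bears O2. H5 sits on C5, a methyl carbon of that isopropyl group, and C5 is bonded to C3, the carbon attached to N7. The hydrogen is handed from C5 to O2, and C3 parts from N7. What is left of the isopropyl group is propene, `[CH2:5]=[CH:3]C`: C3-C5 rises to a double bond. The other fragment is `C[N-:7]/[NH+]=[CH:9]\[OH:2]`, drawn with a negative formal charge on N7, a positive one on the neighbouring nitrogen, and a hydroxyl group on C9 where the carbonyl stood: C9-O2 drops to a single bond, and the bond from C9 to that neighbouring nitrogen rises to a double bond. One neutral molecule gives two, and one of these is drawn with separated charges.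

Now the questions. How high is the saddle point for this step above the reactant minimum? Where do the products lie? And what number does each of our three levels attach to the same set of structures?

We fix the convention before any energy goes on the board: the level is B3LYP-D3(BJ)/def2-SVP in the gas phase and the energies are given in electronic energy, unless something else is named; a barrier is counted from the minimum at the reactant end of the path. All stationary points were optimised there, and the other levels are single points on those structures.

With the geometry's own level, the calculation finds a barrier in electronic energy above the minimum at the reactant end of the path at B3LYP-D3(BJ)/def2-SVP in the gas phase that comes to 70.9 kcal/mol. The two ends of the path are separated by a 53.5 kcal/mol reaction energy in electronic energy between the minima at the two ends of the path at B3LYP-D3(BJ)/def2-SVP in the gas phase.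

We take the next level by name and obtain a barrier in electronic energy above the minimum at the reactant end of the path at M06-2X/def2-TZVP//B3LYP-D3(BJ)/def2-SVP in the gas phase that comes to 75.2 kcal/mol. As for the shift, in electronic energy in the gas phase, the change from B3LYP-D3(BJ)/def2-SVP to M06-2X/def2-TZVP//B3LYP-D3(BJ)/def2-SVP raises the barrier, counted from the minimum at the reactant end of the path, by 4.2 kcal/mol. For the products we write beside it a 52.7 kcal/mol reaction energy in electronic energy between the minima at the two ends of the path at M06-2X/def2-TZVP//B3LYP-D3(BJ)/def2-SVP in the gas phase.

The third level comes out with a barrier in electronic energy above the minimum at the reactant end of the path at ωB97M-V/def2-TZVP//B3LYP-D3(BJ)/def2-SVP in the gas phase that comes to 76.1 kcal/mol. Against the starting column, in electronic energy in the gas phase, the change from B3LYP-D3(BJ)/def2-SVP to ωB97M-V/def2-TZVP//B3LYP-D3(BJ)/def2-SVP raises the barrier, counted from the minimum at the reactant end of the path, by 5.2 kcal/mol. The final entry on the board is a 54.1 kcal/mol reaction energy in electronic energy between the minima at the two ends of the path at ωB97M-V/def2-TZVP//B3LYP-D3(BJ)/def2-SVP in the gas phase.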